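`c1(c(O)[cH:2][c:3]([c:7](-[c:5]2[cH:11]c(cc(o2)C)=O)[cH:8]1)-[c:1]1[c:6](oc(c[c:10]1[OH:4])/C=C/c1ccc(c(O)c1)O)=[O:9])O`

Start with the rings. A central benzene ring carries a pair of hydroxy groups along one edge, and its neighbouring atoms C7 and C3 each hold a pyranone. At C7 the link is C5-C7, leading to a methyl-bearing pyranone with its ketone across from the ring oxygen. At C3 the link is C3-C1, leading to a lactone pyranone, and that ring sends out a vinyl arm ending in a further benzene ring with its own pair of hydroxy groups.

`c1(c(O)[cH:2][c:3]([c:7](-[c:5]2[cH:11]c(cc(o2)C)=O)[cH:8]1)-[c:1]1[c:6](oc(c[c:10]1[OH:4])/C=C/c1ccc(c(O)c1)O)=[O:9])O`

The moving part is C3-C1: the lactone pyranone spins against the central benzene ring, and no bond forms or breaks along the way.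

The step is a biaryl-type turn through the plane. Around C3-C1, C7 bears an aryl ring, C2 bears a hydrogen, C10 bears a hydroxy group and C6 bears a carbonyl oxygen. Both geometries and energies were obtained with OrbMol v2 (a neural network potential).

The forecaster took the start to be strongly twisted, since the ring on C7 could sit near neither O9 nor O4. Some conjugation across the bond, and perhaps a contact from the hydroxyl hydrogen to the neighbouring ring, looked able to pull the angle a little below perpendicular. For the passage, it saw the ring on C7 sliding past O9 as the hard edge and H2 past O4 as the easy one, and it judged this the better arrangement, since a carbonyl oxygen has no protruding hydrogen. The ring on C7 could turn edge-on to limit the clash, though C5 and its ring oxygen would still press on the carbonyl. Relief was pictured as splayed exocyclic bonds, out-of-plane bending and a stretched C3-C1 bond. Losing any stabilising contact from the start added a little, and the forecaster settled on a substantial barrier for a biaryl carrying one large group.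

Now the calculation. The potential aims to copy ωB97M-V/def2-TZVPD. Begin with the shape of the path. At the top the twist of one ring against the other comes to 10°; it is about 60° at the outset and about 55° at the finish. On the twist at the start the forecaster offered 68°, which is about 8° too wide.

Next, the passage itself. At the top C7 faces C6 and C2 faces C10, and the torsion C7-C3-C1-C10 is 168° at the top. Back to the drawing for a moment: C5 belongs to the pyranone on C7, O9 hangs off C6, H2 sits on C2 and O4 sits on C10. On the edge where C7 faces C6, the closest contact at the top is C5···O9 at 2.50 Å. At the top, where C2 meets C10, H2···O4 is down to 2.00 Å. The angle C3-C1-C10 goes from 123° at the outset to 125° at the top and to 123° at the finish. C3-C1 moves from 1.48 Å at the outset to 1.50 Å at the top and to 1.48 Å at the finish. A turn about C5-C7 comes with the motion. That is the link to the methyl-bearing pyranone, the ring whose C5 appears in the contact above. The passage with C7 facing C10 was not computed. Energies come last in these notes.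

The measure is gas-phase electronic energy, from the starting form, unless said otherwise. The run gives a barrier of 17.8 kcal/mol in electronic energy. The barrier belongs to one initial conformer. The guess for the barrier in electronic energy, 19.0 kcal/mol, was 1.2 kcal/mol too high. With thermal terms added, the same step carries a free energy barrier of 18.8 kcal/mol at 298 K (low modes after Grimme). The end minus the start is 0.6 kcal/mol in electronic energy, too little to call one the lower. The free energy of the step at 298 K comes to 0.9 kcal/mol.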